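`C[C:4](=[O:3])[N:1](C1CCCC1)[SiH3:7]`

The question is which bonds change in this step and what margin belongs to a further step of its class. N1 carries three groups: a cyclopentyl group, a silyl group whose silicon Si7 bears three hydrogens, and an acetyl group, whose carbon C4 holds a methyl group and a double bond to O3. In full, the step is drawn as `C[C:4](=[O:3])[N:1](C1CCCC1)[SiH3:7]>>C/[C:4]([O:3][SiH3:7])=[N:1]\C1CCCC1`. As drawn, from left to right, this step is a 1,3-shift of a silyl group from nitrogen to oxygen. The molecule on the reactant side is an amide with silicon on its nitrogen, and O3 has C4 as its sole partner. The molecule on the product side is a silyl imidate: O3 bridges C4 and Si7, and N1 has two neighbours, C4 and the cyclopentyl group. The atoms N1, C4 and O3 form a three-atom chain, with Si7 bonded to one end in the reactant and to the other end in the product. On the product side Si7-O3 is the new bond. Si7-N1 breaks. In the chain, N1-C4 rises to a double bond, and C4-O3 drops to a single bond. One set of geometries, optimised at B3LYP-D3(BJ)/def2-SVP, serves both levels; reaction energies are differences between the reactant and the product, each at its lowest located minimum; all energies are electronic energies in the gas phase. From B3LYP-D3(BJ)/def2-SVP to ωB97M-V/def2-TZVP this step's reaction energy goes from 3.9 kcal/mol to 2.1 kcal/mol, a shift of -1.8 kcal/mol. In this class, with 198 steps counted, the median shift is -1.7 kcal/mol, with eight of ten between -2.9 kcal/mol and -1.3 kcal/mol; among those counted, this step lies inside that span. With a further step of this class in hand, the reaction energy at ωB97M-V/def2-TZVP is estimated as the one at B3LYP-D3(BJ)/def2-SVP less 1.7 kcal/mol, usually to within 1.2 kcal/mol, that span's farthest reach from its median; it is the shift's spread that the margin measures: how near either level comes to the true value is another matter. For this step the rule yields 3.9 kcal/mol less 1.7 kcal/mol, that is 2.2 kcal/mol, where ωB97M-V/def2-TZVP gives 2.1 kcal/mol, a gap of 0.1 kcal/mol, inside the margin.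

How often such an estimate holds was counted on some computed cases of the class; for further cases it may hold less often.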